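`COC(=O)[CH:9]=[N+:3]=[N-:6].COC[CH:4]=[CH2:8]`

The ring of atoms in which the bonds change comprises five atoms at the saddle point, C9, N3, N6, C8 and C4, and the reaction that brings them into that ring is drawn as `COC(=O)[CH:9]=[N+:3]=[N-:6].COC[CH:4]=[CH2:8]>>COC[C@@H:4]1[C@@H:9](C(=O)OC)[N:3]=[N:6][CH2:8]1`. As drawn, from left to right, this step is a 1,3-dipolar cycloaddition of a diazo compound to an alkene.

The left-hand partner, methyl diazoacetate, is an open chain: the carbonyl carbon of a methyl ester is bonded to C9, C9 is double-bonded to N3, and N3 is double-bonded to N6. As drawn, N3 carries a formal positive charge and N6 a formal negative charge. Besides the ester group, C9 bears one hydrogen. Neither nitrogen bears a substituent. The other partner, allyl methyl ether, has its double bond between C4 and C8. C8 is a methylene end with two hydrogens and no further group. C4 bears one hydrogen and a methoxymethyl group, which places the ether oxygen one carbon away from C4.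

Two bonds form, and each joins an end of one partner to an end of the other. C9-C4 forms between the ester-bearing carbon of the diazo compound and the alkene carbon that bears the methoxymethyl group. N6-C8 forms between the terminal nitrogen and the methylene end. C9-N3 drops to a single bond, and C4-C8 drops to a single bond. N3-N6 is drawn as a double bond on both sides of the arrow, and the formal charges on N3 and N6 are gone in the product. Every atom of the two partners stays in the one cyclic product. In that product, the ester group remains on C9 and the methoxymethyl group remains on C4, so the two groups stand on neighbouring ring carbons joined by the new bond C9-C4. C8 is now a ring methylene between C4 and N6, and C9 is bonded to N3. The product is drawn with a defined configuration at both C4 and C9.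

At B3LYP-D3(BJ)/def2-SVP in the gas phase: electronic energies, counted from the complex of the two partners; a bond's progress is the share made of its change in Wiberg bond order between the path's two ends. The barrier comes to 21.1 kcal/mol, the reaction energy to -19.4 kcal/mol. The saddle point has C9-C4 at 2.20 Å (bond order 0.36) and N6-C8 at 2.20 Å (bond order 0.36). The 657 steps of its class, computed alike, have a median of 34% for how far the two forming bonds have come at the saddle point, and eight of ten lie between 27% and 39%; here it is 36% on the mean: this step lies inside that span. Halved at the median of their reaction energies, -23.3 kcal/mol, these steps show a median of 32% at the saddle points of the more downhill half and of 37% in the other half: in this class the bonds have come less far at the saddle points of the more downhill steps; this step is of the less downhill half. Taken class by class, 87 classes computed alike: the classes' saddle points lie at a median of 27% in the third with the most downhill median reaction energies (-107.9 kcal/mol to -31.5 kcal/mol), 39% in the middle third, 51% in the third at the uphill end (-9.5 kcal/mol to +39.7 kcal/mol); this step's class, at -23.3 kcal/mol, belongs to the middle third; for related steps textbooks know this direction, the more downhill the earlier the saddle point, as the Hammond postulate. Within 7 points of the median of this step's class: there lie eight of ten or more of its steps, and so much a next step of the class has to allow for; less far the more downhill that next step is. For steps of this kind the more reliable ωB97M-V/def2-TZVP puts the reaction energy about 8 kcal/mol lower than B3LYP-D3(BJ)/def2-SVP does, which would make it about -27 kcal/mol for this step. At ωB97M-V/def2-TZVP the median reaction energy for this step's class would be about -31 kcal/mol in place of -23.3 kcal/mol.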